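Bonds to make and break, read off `C=N/[CH:9]=[CH:3]\[C:4](=C)[CH:5](O)[CH3:1]>>O[CH:5]=[CH2:1].C=N[CH2:9][CH:3]=[C:4]=C`: C9-H1 forms, while C1-H1 and C5-C4 break. Sorted by what happens to the bonds, this step stands with steps that start from one molecule, from two public data sets, recomputed alike, in which likewise a carbon-hydrogen bond forms, a carbon-carbon bond breaks, a carbon-hydrogen bond breaks, two carbon-carbon single bonds become double bonds and a carbon-carbon double bond becomes a single bond. Of a structure only the changing bonds, and which of them have an atom in common, decide on membership; 10 non-hydrogen atoms is the largest member's size. Note to self on the reactant, `C=N/[CH:9]=[CH:3]\[C:4](=C)[CH:5]([CH3:1])O`: it is one open chain. C9 carries one hydrogen and a nitrogen, and that nitrogen is double-bonded to a terminal methylene carbon. C9 is double-bonded to C3, which carries one hydrogen, and the nitrogen and C4 are drawn cis across that double bond. C4 has no hydrogen: it bears a terminal methylene through a double bond and is singly bonded to C3 and C5. C5 bears the hydroxyl group, one hydrogen and the methyl carbon C1, and H1 is one of the three hydrogens on C1. At the saddle point H1, C1, C5, C4, C3 and C9 form a ring of six atoms. On the product side, C5-C1 rises to a double bond, giving ethenol, `[CH2:1]=[CH:5]O`, with the hydroxyl group on C5. C4-C3 rises to a double bond and C9-C3 drops to a single bond, giving the allene `C=[C:4]=[CH:3][CH2:9]N=C`, where C4 is double-bonded to C3 and to its methylene, and C9 now bears the former H1. Geometries from B3LYP-D3(BJ)/def2-SVP; on them electronic energies in the gas phase, barriers from the minimum at the reactant end of the path. +8.4 kcal/mol: by so much this step's barrier moves from B3LYP-D3(BJ)/def2-SVP, 66.3 kcal/mol, to ωB97M-V/def2-TZVP, 74.7 kcal/mol. The class's own record, 50 steps computed alike: a median move of +6.9 kcal/mol, eight of ten from +5.2 kcal/mol to +10.1 kcal/mol: this step lies inside that span. For a next step of this class computed alike: add the class's median to the barrier at B3LYP-D3(BJ)/def2-SVP and allow for 3.2 kcal/mol: in eight of ten or more of these steps the sum lay that near the barrier at ωB97M-V/def2-TZVP. For this step the sum of 66.3 kcal/mol and the median is 73.2 kcal/mol; the barrier at ωB97M-V/def2-TZVP is 74.7 kcal/mol, 1.5 kcal/mol away, within the allowance; without the median the distance is 8.4 kcal/mol. This step belongs to the 50 steps counted.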